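We start with the groups that flank the moving bond, and we put both drawings on the board: `Cc1cc[c:6]([F:9])[c:1](-[c:5]2[cH:2]nc(Cl)[n:3]2-[c:4]2ccc(Cl)cc2)[c:8]1F`, case A, and `C[CH2:11][c:10]1c[cH:17][c:15]([CH2:19][CH3:14])[n:16]1-[c:20]1[c:12]([CH3:22])c(C(=O)NCc2ccc(Cl)c(Cl)c2)n[n:18]1-[c:13]1ccc(Cl)c(Cl)c1`, case B. The step, each time, is the passage of two joined aromatic rings through one plane. Both moving bonds end on a carbon of a five-membered ring holding two nitrogens, an imidazole in case A and a pyrazole in case B. The partners part ways: case A brings a benzene ring through its carbon C1, and case B brings a pyrrole ring through its nitrogen N16. Behind energies and geometries stands OrbMol v2, which is a neural network potential. Now we mark the neighbours on each drawing. Next to the axis of case A, C8 bears a fluorine, C6 bears a fluorine, C2 bears a hydrogen and N3 bears an aryl ring. Of the four atoms beside the axis of case B, C15 bears a methylene carbon, C10 bears a methylene carbon, C12 bears a methyl group and N18 bears an aryl ring. The molecules differ in more than the groups beside the axis. Further out, case A has a methyl group on the benzene ring and a chlorine on the imidazole, while case B has an amide arm on the pyrazole that ends in a dichlorophenyl ring.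

We walk case A over the top first. At the saddle point C6 of case A faces C2 and C8 faces N3. The angle between the two ring planes of case A reads 0° at the transition state, against about 60° before the turn and about 60° after the turn. Where C6 of case A passes C2, the nearest approach is F9···H2 at 2.08 Å. The aryl ring on N3 carries a chlorine at its far end. The group joined through N3-C4 of case A turns as well. Barriers count from the first minimum, in gas-phase electronic energy. We read a barrier of 9.4 kcal/mol for case A. Each barrier comes from one starting conformer only. The end minus the start of case A comes to 0.1 kcal/mol, and the two count as level.

Now we take case B, whose pyrrole ring carries an ethyl arm on each side of N16. In the flat form of case B C15 lines up with N18, and C10 with C12. Before the turn the angle between the two ring planes of case B is about 70°, at the saddle point 8°, after the turn about 80°. The torsion angle C15-N16-C20-C12 of case B is 170° in the transition structure. On the edge where C15 of case B faces N18, the closest contact at the transition state is H19···C13 at 2.27 Å. Where C10 of case B passes C12, the nearest approach is H11···H22 at 1.94 Å. Next we look at the moving bond itself. N16-C20 of case B goes from 1.40 Å before the turn to 1.41 Å in the transition structure and to 1.40 Å after the turn. At the saddle point the angle C15-N16-C20 of case B comes to 128°; it is 125° before the turn and 125° after the turn. The ethyl arm on C15 ends in the methyl carbon C14, and we follow it too. A turn about C19-C15 of case B comes with the motion. The torsion angle C14-C19-C15-C17 of case B is -114° at the saddle point. The group joined through N18-C13 of case B turns as well. On the energy side we write down a climb of 38.6 kcal/mol to the saddle point for case B and a barrier of 37.6 kcal/mol for the way back of case B. The end of case B lies 1.0 kcal/mol above the start. The potential imitates ωB97M-V with def2-TZVPD. We keep that note beside both columns of numbers on the board. A single saddle point was found in each molecule, and others may exist. With those notes in place, we set the two columns side by side and take the difference. The barrier of case B is 29.2 kcal/mol higher than that of case A.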